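`C[Si](C)(C)O[CH2:8][C:7]([N-:6][O:3][C:5](C)=O)=[O:9]`

Three bonds have to be made or broken here: C8-N6 forms, and C8-C7 and N6-O3 break, in the reaction `C[Si](C)(C)O[CH2:8][C:7]([N-:6][O:3][C:5](C)=O)=[O:9]>>C[C:5](=O)[O-:3].C[Si](C)(C)O[CH2:8][N:6]=[C:7]=[O:9]`. As drawn, from left to right, this step is a Lossen rearrangement of an O-acyl hydroxamate anion to an isocyanate and a carboxylate ion.

Take the anion atom by atom. A trimethylsilyl group stands on an oxygen, and that oxygen is bonded to the methylene carbon C8. C8 is bonded to the carbonyl carbon C7, which carries O9. C7 is bonded to N6, the atom that bears the formal negative charge. N6 is bonded to O3, and O3 is bonded to C5 of the acetyl group.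

On the product side two species stand apart. C5 and O3 belong to the carboxylate ion, which now holds the formal negative charge. In the other species C8 is bonded to N6, N6 is joined to C7 by a double bond, and C7 is joined to O9 by a double bond. So C8 has to change partners, from C7 to N6, and O3 has to leave N6. N6 stands at the centre of this: it gains C8 and gives up O3. C7 gives up C8 and keeps N6 and O9. C7-N6 rises to a double bond.

Now the path itself: what follows is electronic energy at B3LYP-D3(BJ)/ma-def2-SVP (with p functions on hydrogen) in a conductor-like polarizable continuum model of water wherever nothing else is named, with each barrier counted from the minimum at the reactant end of the path; the geometries were optimised in that medium too. The bond orders are of Wiberg's kind, in the IAO basis. The atoms to watch along it are C8, C7, N6 and O3. 2% into the stretch of the path in which the bonds change, the electronic energy at B3LYP-D3(BJ)/ma-def2-SVP (with p functions on hydrogen) in a conductor-like polarizable continuum model of water stands at 9.1 kcal/mol above the minimum at the reactant end of the path; C8-N6 is 2.35 Å long (bond order 0.03), C8-C7 is 1.57 Å long (0.89), N6-O3 is 1.64 Å long (0.79).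

Where along this stretch does the transition state lie? The transition state lies at 38% of the stretch of the path in which the bonds change. The calculation puts the climb to that saddle point at a 23.7 kcal/mol barrier in electronic energy above the minimum at the reactant end of the path at B3LYP-D3(BJ)/ma-def2-SVP (with p functions on hydrogen) in a conductor-like polarizable continuum model of water. Next to it stands a 29.0 kcal/mol barrier in electronic energy above the minimum at the reactant end of the path at ωB97M-V/def2-TZVP//B3LYP-D3(BJ)/ma-def2-SVP (with p functions on hydrogen) in a conductor-like polarizable continuum model of water. The path runs in one stage.

How far have C8-N6, C8-C7 and N6-O3 changed at the transition state? The three forming and breaking bonds have made 45% of their change in bond order at the transition state, on average: by that measure (under 40% early, over 60% late) it is central; where it lies on the way, in per cent of the stretch, is another measure.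

Do these three bonds change together or one after the other? Along the path C8-N6 lags behind N6-O3. Bond by bond, C8-N6 is half changed at 64% of the stretch of the path in which the bonds change, C8-C7 is half changed at 42% of that stretch, and N6-O3 is half changed at 28% of that stretch.

The atoms to look at next are C8 and N6, which the drawn isocyanate joins. 97% into the stretch of the path in which the bonds change, the electronic energy at B3LYP-D3(BJ)/ma-def2-SVP (with p functions on hydrogen) in a conductor-like polarizable continuum model of water stands at 17.5 kcal/mol below the minimum at the reactant end of the path; C8-N6 is 1.54 Å long (bond order 0.85), C8-C7 is 2.14 Å long (0.06), N6-O3 is 2.77 Å long (0.01).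

At 97% of that stretch the path is not yet at its end: the energy there lies 19.0 kcal/mol above the minimum at the product end of the path. For the whole step the calculation finds a -36.5 kcal/mol reaction energy in electronic energy between the minima at the two ends of the path at B3LYP-D3(BJ)/ma-def2-SVP (with p functions on hydrogen) in a conductor-like polarizable continuum model of water.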